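Reading the groups off the drawing of the step: `[H]/[N:3]=[N:6]/[N:1](C)[C:5](=O)O>>[H]/[N:3]=[N+:6](\[C:5](=O)O)[N-:1]C`. The steps of its class are taken from two public data sets and computed anew: those in which the same pattern of bonds between the same elements forms, breaks and changes in order.

Start at N1, the nitrogen that carries the substituents. In the reactant it holds three single bonds: one to N6, one to the methyl carbon and one to C5. C5 is the carbon of a carboxylic acid group, with a carbonyl oxygen and a hydroxyl oxygen on it and N1 as its third neighbour. N6, the middle nitrogen of an open chain of three nitrogens, carries no substituent of its own: it has a double bond to N3 and a single bond to N1. N3, at the other end of the chain, carries one hydrogen. The reactant has no ring and no formal charges.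

The drawing asks for one bond to form and one to break. N1-C5 breaks and C5-N6 forms in the same step, so the carboxylic acid group stays whole and changes its nitrogen neighbour from N1 to the adjacent N6. The methyl group stays on N1, the hydrogen stays on N3, and the link between N1 and N6 remains in place. The double bond between N3 and N6 is drawn on both sides of the arrow.

New in the product is the bond from N6 to the carboxylic acid carbon. N6 now has three neighbours, N3, N1 and C5, and bears a formal positive charge. N1, left with the methyl group and N6, bears a formal negative charge. The product has no ring either.

On geometries from B3LYP-D3(BJ)/def2-SVP throughout: electronic energies in the gas phase, with barriers from the minimum at the reactant end of the path. 62.6 kcal/mol at M06-2X/def2-TZVP, 62.7 kcal/mol at ωB97M-V/def2-TZVP: this step's barrier moves by +0.1 kcal/mol between the two. Over 59 steps of the class, computed alike, that change has a median of -0.1 kcal/mol; its middle eight tenths run from -1.8 kcal/mol to +0.6 kcal/mol: this step lies inside that span. A small median move, -0.1 kcal/mol: what counts on a next step of this class computed alike is the allowance, 1.7 kcal/mol around the barrier at M06-2X/def2-TZVP with the median added: it held in eight of ten or more of these steps. On this step itself 62.6 kcal/mol with the median added gives 62.5 kcal/mol, 0.2 kcal/mol from the 62.7 kcal/mol at ωB97M-V/def2-TZVP: within that allowance; taken as it is, the barrier at M06-2X/def2-TZVP misses that at ωB97M-V/def2-TZVP by 0.1 kcal/mol; this step is one of the 59 steps counted.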